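What can be said before any energy is known? Only what the drawing shows. The difluoromethyl member starts from `FC(F)[C:6]1=[CH:9][C:8](=[O:1])[C:4](=[O:2])[O:3]1`, the phenoxy member from `c1ccc(O[C:6]2=[CH:9][C:8](=[O:1])[C:4](=[O:2])[O:3]2)cc1`, and the step is drawn as `FC(F)[C:6]1=[CH:9][C:8](=[O:1])[C:4](=[O:2])[O:3]1>>FC(F)[C:6]([CH:9]=[C:8]=[O:1])=[O:3].[C-:4]#[O+:2]`. Each reactant is a five-membered ring. Two bonds break, O3-C4 and C4-C8, and C4 leaves with O2 as carbon monoxide. On the product side O3-C6 rises to a double bond, C9-C6 drops to a single bond, C8-C9 rises to a double bond and C4-O2 rises to a triple bond. The group that varies stands on C6, and neither breaking bond touches that atom. C6 is bonded to O3, an atom that loses a bond. One group joins C6 through a carbon, the other through an oxygen.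

What might that one change do? The forecaster reasoned that the phenoxy oxygen would give its lone pair to the ring and stabilise the reactant. It reasoned that this conjugation would be dismantled on the way to the transition state. The phenoxy group should also make C6 less electrophilic and weaken the push from O3 that loosens O3-C4. The forecaster expected the difluoromethyl group to do the opposite and to leave the reactant without that stabilisation. It reasoned that this group would make C6 electron-poor, help O3 donate into C6 and loosen O3-C4. It concluded that the phenoxy member would have the higher barrier. It expected a moderate gap, since both groups would act from one atom away.

Energies are given in electronic energy at ωB97M-V/def2-TZVP//B3LYP-D3(BJ)/def2-SVP in the gas phase, unless something else is named, and a barrier is counted from the reactant at its lowest located minimum. The blind forecast that the difluoromethyl member would have the lower barrier does not hold: the barrier in electronic energy above the reactant at its lowest located minimum at ωB97M-V/def2-TZVP//B3LYP-D3(BJ)/def2-SVP in the gas phase for the difluoromethyl member, 24.6 kcal/mol, is higher than that for the phenoxy member, 19.1 kcal/mol. On the size of the gap, the blind forecast of 2.5 kcal/mol for the gap by which the difluoromethyl member would lie below the other, both barriers taken in electronic energy above the reactant at its lowest located minimum at ωB97M-V/def2-TZVP//B3LYP-D3(BJ)/def2-SVP in the gas phase, came out 8.0 kcal/mol too large. Across the pair, the barrier in electronic energy above the reactant at its lowest located minimum at ωB97M-V/def2-TZVP//B3LYP-D3(BJ)/def2-SVP in the gas phase of the phenoxy member lies 5.5 kcal/mol below that of the difluoromethyl member.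

What has to be known next is the shape of each transition state. By bond order is meant the Wiberg bond order in the IAO basis, at B3LYP-D3(BJ)/def2-SVP. O3 is bonded to C6, so the inquiry starts at O3-C4. The calculation has O3-C4 at 2.07 Å and C4-C8 at 2.01 Å at the transition state of the difluoromethyl member, and beside it stands O3-C4 at 2.09 Å and C4-C8 at 1.96 Å at the transition state of the phenoxy member. The two members are about the same in the O3-C4 distance, the mean share of their change in bond order that the two breaking bonds have made and the synchronicity, all at the transition state. The remaining bond to check is C4-C8, and C4-C8 at the transition state of the phenoxy member, 1.96 Å, is shorter than that bond at the transition state of the difluoromethyl member, 2.01 Å.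

How do the two breaking bonds stand within each member? At the transition state of the difluoromethyl member, O3-C4 is further along than C4-C8, and O3-C4 is further along than C4-C8 at the transition state of the phenoxy member. And where on the path does the saddle lie? The transition state is late in both members.

Where does the step end? The reaction energy in electronic energy between the separate, relaxed molecules of the two sides at ωB97M-V/def2-TZVP//B3LYP-D3(BJ)/def2-SVP in the gas phase for the phenoxy member, 3.8 kcal/mol, is lower than that for the difluoromethyl member, 9.9 kcal/mol.

A sceptic still has to ask how far the gap hangs on the level. The barrier in electronic energy above the reactant at its lowest located minimum at B3LYP-D3(BJ)/def2-SVP in the gas phase for the difluoromethyl member, 23.9 kcal/mol, is higher than that for the phenoxy member, 18.6 kcal/mol.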